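Question: which bonds change in the step `C[CH:4](C)O.C=[CH:9][NH:8]N>>C=[CH:9][C:4](C)(C)O.N[NH2:8]`, and how far is its barrier corrected? In this step, as in every member of its class, a carbon-carbon bond forms, a hydrogen-nitrogen bond forms, a carbon-hydrogen bond breaks and a carbon-nitrogen bond breaks; the members are steps that start from two molecules, all from a public data set and recomputed here. In the steps of one class the same bonds change and the same ones share an atom; the members have at most 10 non-hydrogen atoms.

The alcohol `C[CH:4](C)O` is isopropanol. Its carbinol carbon, C4, carries two methyl groups, a hydroxyl group and the hydrogen H4. The partner `C=[CH:9][NH:8]N` is vinylhydrazine. Its C9 is the inner carbon of a vinyl group: it carries one hydrogen, a double bond to a terminal methylene and a single bond to N8. N8 carries one hydrogen and an amino group. The reacting atoms are C4, H4, N8 and C9, and at the saddle point they make up a ring of four atoms. C4-H4 breaks and H4-N8 forms, which hands H4 from carbon to nitrogen. N8-C9 breaks and C4-C9 forms, which hands the vinyl group from nitrogen to carbon. In the tertiary alcohol `C=[CH:9][C:4](C)(C)O`, C4 now bears the vinyl group beside its two methyl groups and its hydroxyl group. In hydrazine, `N[NH2:8]`, N8 now bears the former H4 beside its first hydrogen and the amino group.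

In this class two molecules meet at the saddle point; its barriers here are measured from the separated molecules, at B3LYP-D3(BJ)/def2-SVP, gas phase, on that level's own geometries and harmonic frequencies. The zero-point energy is the vibrational energy left at absolute zero; the saddle point's share less the starting point's is added to the electronic barrier. In electronic energy the barrier is 75.8 kcal/mol, with zero-point energy 74.6 kcal/mol: this step's correction comes to -1.2 kcal/mol. 130 steps counted for the class: a median correction of -1.6 kcal/mol, four in five between -2.6 kcal/mol and -0.4 kcal/mol; this step's correction lies inside that range. A margin of 1.2 kcal/mol around the electronic barrier less 1.6 kcal/mol took in at least four in five of these steps: keep it for a further step. Checked on this step itself: 74.2 kcal/mol from the rule, 74.6 kcal/mol from the calculation, a distance of 0.4 kcal/mol, inside the margin.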